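`C[C:10]1=[CH:4][CH:7]=[C:6](c2ccccc2Cl)[CH2:2][S:9](=O)(=O)[CH2:5]1>>C[C:10](/[CH:4]=[CH:7]\[C:6](c1ccccc1Cl)=[CH2:2])=[CH2:5].O=[S:9]=O`

`C[C:10]1=[CH:4][CH:7]=[C:6](c2cc(F)cc(F)c2)[CH2:2][S:9](=O)(=O)[CH2:5]1>>C[C:10](/[CH:4]=[CH:7]\[C:6](c1cc(F)cc(F)c1)=[CH2:2])=[CH2:5].O=[S:9]=O`

Each of the two reactions drawn here, read from left to right, is a cheletropic loss of sulfur dioxide from a 2,7-dihydrothiepine 1,1-dioxide to a hexa-1,3,5-triene whose middle double bond is cis along the chain.

What stays the same in the 2-chlorophenyl member and the 3,5-difluorophenyl member is the reactant's seven-membered ring of six carbon atoms and one sulfur atom, and the sulfur atom carries two oxygen atoms. Read round the ring, S9 is bonded to the methylene carbon C2, then come C6, C7, C4 and C10, and the methylene carbon C5 closes the ring at S9. The ring's double bonds are C6-C7 and C4-C10, and C10 bears a methyl group. In each member the bonds C2-S9 and C5-S9 break, and S9 leaves with its two oxygen atoms as sulfur dioxide. In the same step C2-C6, C7-C4 and C10-C5 rise to a double bond, and C6-C7 and C4-C10 drop to a single bond. The one group that differs is the aryl ring on C6. C6 has no bond to S9; it is joined directly to C2, which carries the breaking C2-S9 bond. In the 2-chlorophenyl member the chlorine atom occupies an ortho position of that ring; in the 3,5-difluorophenyl member the two fluorine atoms occupy both meta positions. The organic product of each member is an open chain of six carbon atoms running from C2 through C6, C7, C4 and C10 to C5, with methylene ends at C2 and C5, the aryl ring on C6 and the methyl group on C10.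

Both levels use one set of geometries, optimised at B3LYP-D3(BJ)/def2-SVP; the kind of energy and the medium stay the same throughout: electronic energy, in the gas phase; either member's barrier starts from the reactant at its lowest located minimum; which barrier is the lower is said only for gaps over 1.0 kcal/mol.

The 2-chlorophenyl member's barrier stands at 20.1 kcal/mol and the 3,5-difluorophenyl member's at 22.7 kcal/mol at B3LYP-D3(BJ)/def2-SVP: the two lie 2.6 kcal/mol apart, and the 2-chlorophenyl member has the lower barrier.

The barriers at B3LYP-D3(BJ)/def2-TZVP are 26.6 kcal/mol for the 2-chlorophenyl member and 26.7 kcal/mol for the 3,5-difluorophenyl member; the gap, 0.1 kcal/mol, is too close to call.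

The 2-chlorophenyl member's barrier moves by +6.5 kcal/mol from B3LYP-D3(BJ)/def2-SVP to B3LYP-D3(BJ)/def2-TZVP, the 3,5-difluorophenyl member's by +4.0 kcal/mol: the gap (the 3,5-difluorophenyl member's barrier less the 2-chlorophenyl member's) goes from +2.6 kcal/mol to +0.1 kcal/mol and so moves by 2.5 kcal/mol.

For the 128 pairs counted in this class, which 92 reactions make up, a single barrier moves by a median of 4.9 kcal/mol, the gap of a pair by a median of 0.2 kcal/mol, signs left aside; eight of ten gaps stay within 0.6 kcal/mol; among the 67 pairs with a called gap at B3LYP-D3(BJ)/def2-SVP the order is the same at B3LYP-D3(BJ)/def2-TZVP for 60, the other way round for none and too close to call for 7; this pair is among those counted.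

Where a further pair of the class comes in, the gap at B3LYP-D3(BJ)/def2-TZVP is estimated as the gap at B3LYP-D3(BJ)/def2-SVP, plus or minus 0.6 kcal/mol in eight cases of ten; the barriers themselves move at least twice as far: 4.9 kcal/mol in the median against 0.2 kcal/mol; what is counted is what the change of level does to a pair's gap, not the error of either level.

Here the gap moves by 2.5 kcal/mol, which is beyond the allowance of 0.6 kcal/mol; the pair's order, called at B3LYP-D3(BJ)/def2-SVP, comes too close to call at B3LYP-D3(BJ)/def2-TZVP.

How often such an estimate holds was counted on some computed cases of the class; for further cases it may hold less often.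

On the same geometries the more reliable ωB97M-V/def2-TZVP gives barriers of 37.8 kcal/mol for the 2-chlorophenyl member and 38.5 kcal/mol for the 3,5-difluorophenyl member.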